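Question: which bonds change in the step `[H]/N=[C:9](/O[C:5](C)=[O:3])[C:1](C)=O>>[H]/N=[C:9]1/O[C:5]1(C)[O:3][C:1](C)=O`, and what barrier does this step have?

In the reactant, C9 is double-bonded to a nitrogen bearing one hydrogen, and it carries two further groups: an acetyl group, whose carbonyl carbon is C1, and an oxygen that joins C9 to C5. C5 is a carbonyl carbon with a methyl group and the double-bonded O3. Sorted by what happens to the bonds, this step stands with steps that start from one molecule, from two public data sets, recomputed at one level, in which likewise a carbon-carbon bond forms, a carbon-oxygen bond forms, a carbon-carbon bond breaks and a carbon-oxygen double bond becomes a single bond. Membership goes by the changing bonds and by which of them share an atom, not by what else the molecule bears; the largest member has 10 non-hydrogen atoms.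

Among the labelled atoms, C9-C5 forms, C1-O3 forms, C9-C1 breaks and C5-O3 drops to a single bond. These four bonds link C9, C5, O3 and C1, and at the saddle point the reacting atoms form a ring of four atoms. The product holds a new ring of three atoms, made up of C9, C5 and the oxygen between them. C5 now bears its methyl group, that ring oxygen, C9 and O3, all by single bonds. O3 carries C1 as the carbonyl carbon of an acetyl group. C9 bears the ring oxygen, C5 and the double-bonded nitrogen.

One level throughout, B3LYP-D3(BJ)/def2-SVP, gas phase, geometries and harmonic frequencies included; in this class one molecule passes through the saddle point; each barrier is taken from the minimum at the reactant end of the path. No vibration is ever at rest; what all of them keep at absolute zero is the zero-point energy, and its change enters the barrier. This step has an electronic barrier of 83.4 kcal/mol; with zero-point energy it stands at 81.1 kcal/mol: a correction of -2.3 kcal/mol. 118 steps counted for the class: a median correction of -2.3 kcal/mol, four in five between -3.8 kcal/mol and -1.5 kcal/mol; this step's correction lies inside that range. To estimate a further step of this class, take 2.3 kcal/mol off its electronic barrier and expect to be within 1.5 kcal/mol, as for at least four in five counted steps. On this step the rule predicts 81.1 kcal/mol, the calculation finds 81.1 kcal/mol, 0.0 kcal/mol away, inside the margin.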